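Read the ring before trusting any number. In `O=[C:9]1[CH2:5][CH:7]=[C:1](F)[CH2:2][O:3]1` six atoms close a ring: C9, C5, C7, C1, C2 and O3. C9 carries the carbonyl oxygen and is also bonded to O3. The fluorine stands on C1, one end of the ring's carbon-carbon double bond, and C7 is the other end. C5 is a methylene between C7 and C9, and C2 is a methylene between C1 and O3.

The step takes this ring apart into `O=[C:9]=[O:3]` and `[CH2:5]=[CH:7][C:1](=[CH2:2])F`. C5-C9 breaks and C2-O3 breaks. C5-C7 rises to a double bond, C1-C2 rises to a double bond, O3-C9 rises to a double bond, and C7-C1 drops to a single bond.

That much the drawing gives, and it gives no energy. So what has to be known? How high is the barrier to this change? What is the energy of the two products against the reactant? And how far does each answer depend on the level that is asked?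

The saddle point and the minima on both sides were optimised at B3LYP-D3(BJ)/def2-SVP in the gas phase. Every other level here is a single point on those same structures. For the numbers ahead, what follows is electronic energy at B3LYP-D3(BJ)/def2-SVP in the gas phase wherever nothing else is named, with each barrier counted from the reactant at its lowest located minimum.

What does a new basis set do to the barrier, with the method kept? In electronic energy in the gas phase, the change from B3LYP-D3(BJ)/def2-SVP to B3LYP-D3(BJ)/6-31G(d)//B3LYP-D3(BJ)/def2-SVP lowers the barrier, counted from the reactant at its lowest located minimum, by 1.3 kcal/mol. A second basis set needs the same check: in electronic energy in the gas phase, the change from B3LYP-D3(BJ)/def2-SVP to B3LYP-D3(BJ)/def2-TZVP//B3LYP-D3(BJ)/def2-SVP lowers the barrier, counted from the reactant at its lowest located minimum, by 3.0 kcal/mol.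

What of a different method? Each level has to be tested by itself. In electronic energy in the gas phase, the change from B3LYP-D3(BJ)/def2-SVP to M06-2X/6-311+G(d,p)//B3LYP-D3(BJ)/def2-SVP raises the barrier, counted from the reactant at its lowest located minimum, by 5.8 kcal/mol. The same method with another basis set has its own entry: in electronic energy in the gas phase, the change from B3LYP-D3(BJ)/def2-SVP to M06-2X/6-31G(d)//B3LYP-D3(BJ)/def2-SVP raises the barrier, counted from the reactant at its lowest located minimum, by 8.6 kcal/mol. One level remains to be checked: in electronic energy in the gas phase, the change from B3LYP-D3(BJ)/def2-SVP to ωB97X-D/def2-TZVP//B3LYP-D3(BJ)/def2-SVP raises the barrier, counted from the reactant at its lowest located minimum, by 4.7 kcal/mol.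

A shift alone is only a difference, and the sceptic wants the barriers themselves, in the same order. Keeping the structures of the saddle point and of the minima on both sides as B3LYP-D3(BJ)/def2-SVP gave them, the barrier in electronic energy above the reactant at its lowest located minimum in the gas phase is 42.7 kcal/mol at B3LYP-D3(BJ)/def2-SVP, 41.4 kcal/mol at B3LYP-D3(BJ)/6-31G(d), 39.7 kcal/mol at B3LYP-D3(BJ)/def2-TZVP, 48.5 kcal/mol at M06-2X/6-311+G(d,p), 51.3 kcal/mol at M06-2X/6-31G(d) and 47.4 kcal/mol at ωB97X-D/def2-TZVP.

The products still need their number, level by level, and the question is what sign each one carries. The level of the geometry comes with a -1.4 kcal/mol reaction energy in electronic energy between the separate, relaxed molecules of the two sides at B3LYP-D3(BJ)/def2-SVP in the gas phase. Next stands a -0.3 kcal/mol reaction energy in electronic energy between the separate, relaxed molecules of the two sides at B3LYP-D3(BJ)/6-31G(d)//B3LYP-D3(BJ)/def2-SVP in the gas phase. Then comes a -7.4 kcal/mol reaction energy in electronic energy between the separate, relaxed molecules of the two sides at B3LYP-D3(BJ)/def2-TZVP//B3LYP-D3(BJ)/def2-SVP in the gas phase. The next entry is a -2.0 kcal/mol reaction energy in electronic energy between the separate, relaxed molecules of the two sides at M06-2X/6-311+G(d,p)//B3LYP-D3(BJ)/def2-SVP in the gas phase. Beside it stands a 4.0 kcal/mol reaction energy in electronic energy between the separate, relaxed molecules of the two sides at M06-2X/6-31G(d)//B3LYP-D3(BJ)/def2-SVP in the gas phase. The last check brings a -3.2 kcal/mol reaction energy in electronic energy between the separate, relaxed molecules of the two sides at ωB97X-D/def2-TZVP//B3LYP-D3(BJ)/def2-SVP in the gas phase.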